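The drawn structures of this pair differ at one position, and that position is a reacting atom. In `O=C1CC[N+:3](=[CH2:4])[N-:5]1.CCC[CH:1]=[CH2:6]>>CCC[C@H:1]1[CH2:4][N:3]2CCC(=O)[N:5]2[CH2:6]1`, the dipole `[CH2:4]=[N+:3]1CCC(=O)[N-:5]1` has C4 as a methylene end double-bonded to N3, which carries the formal positive charge, while N5 carries the formal negative one. Its partner is the alkene `[CH2:6]=[CH:1]CCC`, whose C1 bears a propyl group and whose C6 is a methylene end. Two bonds form, C4-C1 and N5-C6, and in the drawn product C4-N3 and C1-C6 each drop to a single bond. The second member replaces the alkene with `[CH2:6]=[CH:1]C1CCC1`. There C1 bears a cyclobutyl group, attached through a ring carbon that carries two further carbons. The group that varies thus stands on an atom that gains a bond.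

The forecaster thought that both groups would act as plain alkyl donors with very similar electronic effects. The forecaster reasoned that branching at the atom attached to C1 would raise the barrier through compression against the dipole's methylene hydrogens. It judged that a linear propyl chain could rotate its terminal carbons away from the dipole. The forecaster expected the propyl member to have the lower barrier.

The level is ωB97M-V/def2-TZVP//B3LYP-D3(BJ)/def2-SVP in the gas phase, the energies are given in electronic energy and a barrier is counted from the separated molecules, unless something else is named. The members are compared by their endo transition states, and the exo ones are left out. On the ordering of the members, the blind forecast that the propyl member would have the lower barrier does not hold: the barrier in electronic energy above the separated molecules at ωB97M-V/def2-TZVP//B3LYP-D3(BJ)/def2-SVP in the gas phase for the cyclobutyl member, 10.7 kcal/mol, is lower than that for the propyl member, 11.9 kcal/mol. The blind forecast of 0.8 kcal/mol for the gap by which the propyl member would lie below the other, both barriers taken in electronic energy above the separated molecules at ωB97M-V/def2-TZVP//B3LYP-D3(BJ)/def2-SVP in the gas phase, came out 2.0 kcal/mol too large. Set side by side in the calculation, the barrier in electronic energy above the separated molecules at ωB97M-V/def2-TZVP//B3LYP-D3(BJ)/def2-SVP in the gas phase of the cyclobutyl member lies 1.2 kcal/mol below that of the propyl member.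

The transition states come next. Charges are IAO charges and bond orders are Wiberg bond orders in the IAO basis, at B3LYP-D3(BJ)/def2-SVP. The bond to examine at the outset is C4-C1, at the atom that bears the group, and then N5-C6, at the other end of the alkene. The charges on these four atoms belong with them. The two members are about the same in the C4-C1 distance, the N5-C6 distance, the charge on C4, the charge on N5, the charge on C1 and the charge on C6, all at the transition state. Along the path, the transition state is early in both members.

For the products `CCC[C@H]1CN2CCC(=O)N2C1` and `O=C1CCN2C[C@@H](C3CCC3)CN12`, the reaction energy in electronic energy between the separate, relaxed molecules of the two sides at ωB97M-V/def2-TZVP//B3LYP-D3(BJ)/def2-SVP in the gas phase for the propyl member, -45.2 kcal/mol, and that for the cyclobutyl member, -45.4 kcal/mol, are about the same. Where the structures were optimised, the barrier in electronic energy above the separated molecules at B3LYP-D3(BJ)/def2-SVP in the gas phase for the cyclobutyl member, 6.1 kcal/mol, is lower than that for the propyl member, 7.2 kcal/mol.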